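`CCC[C:2]1(CCC)[N:8]=[N:9][CH2:7][S:5]1`

The bonds that have to break are C7-N9 and N8-C2, in the reaction `CCC[C:2]1(CCC)[N:8]=[N:9][CH2:7][S:5]1>>CCC[C-:2](CCC)[S+:5]=[CH2:7].[N:8]#[N:9]`. The step drawn here, read from left to right, is a loss of dinitrogen from a 2,5-dihydro-1,3,4-thiadiazole to a reactive thiocarbonyl ylide, which goes on to a thiirane in the Barton-Kellogg olefination. The reactant `CCC[C:2]1(CCC)[N:8]=[N:9][CH2:7][S:5]1` is a five-membered ring, with C2, N8, N9, C7 and S5 in sequence and S5 bonded back to C2. C2 is a quaternary carbon: it carries two propyl groups beside its ring bonds to N8 and S5. C7 is a methylene carbon between N9 and S5. N8 and N9 carry no hydrogen and are joined by a double bond. S5 is a divalent sulfur flanked by C2 and C7, and no ring atom bears a formal charge. No bond in the step joins two atoms that were not already joined. N8 and N9 leave as the neutral molecule `[N:8]#[N:9]`, in which N9-N8 rises to a triple bond. The other product, `[CH2:7]=[S+:5][C-:2](CCC)CCC`, is an open chain: C7-S5 rises to a double bond with C7 as a methylene end, S5 bears a formal positive charge, and C2, still holding its propyl groups, bears a formal negative charge. In this class one molecule passes through the saddle point; its barriers here are measured from the reactant at its lowest located minimum, at B3LYP-D3(BJ)/def2-SVP, gas phase, on that level's own geometries and harmonic frequencies. A barrier with zero-point energy is the electronic barrier plus the change in the energy that vibrations retain at absolute zero. A barrier of 28.1 kcal/mol with zero-point energy stands beside this step's electronic barrier of 30.7 kcal/mol: the correction is -2.6 kcal/mol. A median correction of -2.5 kcal/mol comes from 36 counted steps of the class; the range -2.8 kcal/mol to -2.3 kcal/mol covers four of five; the step told here lies inside that range. With 2.5 kcal/mol taken off, the electronic barrier met the barrier with zero-point energy within 0.3 kcal/mol in at least four of five counted steps; the same serves for a further step of the class. What the median correction gives here, 28.2 kcal/mol, misses the computed 28.1 kcal/mol by 0.1 kcal/mol: inside the margin.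

How often such an estimate holds was counted on some computed cases of the class; for further cases it may hold less often.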